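Two bonds have to change in `CC(C)/[C:5](=[C:6](\C)[O:8][C:1](C)=O)[C:2](C(F)(F)F)=[O:4]>>CC(C)/[C:5]([C:6](C)=[O:8])=[C:2](\C(F)(F)F)[O:4][C:1](C)=O`: O4-C1 forms and O8-C1 breaks. As drawn, from left to right, this step is a 1,5-shift of an acyl group between the two oxygens of an enol ester of a 1,3-dicarbonyl compound.

What else has to be checked in the drawing? C1 is the carbonyl carbon of the acetyl group, bonded to O8 on the left side and to O4 on the right. O8 stands on C6 and O4 on C2, and C5, which carries the isopropyl group, joins C2 and C6. The trifluoromethyl group stays on C2 throughout. The drawn double bonds move as well: C2-C5 rises to a double bond and C6-O8 rises to a double bond, while O4-C2 drops to a single bond and C5-C6 drops to a single bond.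

A sceptic then has three things to ask. How high is the barrier to carrying C1 from O8 to O4? Which side of the reaction lies lower in energy? And how far does each answer depend on the level at which it is taken?

Before any number, the origin of the structures has to be clear: the saddle point and the minima on both sides were optimised at B3LYP-D3(BJ)/def2-SVP, and every further level here is a single point on those geometries. The level is B3LYP-D3(BJ)/def2-SVP in the gas phase and the energies are given in electronic energy, unless something else is named; a barrier is counted from the reactant at its lowest located minimum.

Starting from the geometry's own level, the step faces a 16.2 kcal/mol barrier in electronic energy above the reactant at its lowest located minimum at B3LYP-D3(BJ)/def2-SVP in the gas phase. For the balance between the two ends, the calculation has a 0.1 kcal/mol reaction energy in electronic energy between the separate, relaxed molecules of the two sides at B3LYP-D3(BJ)/def2-SVP in the gas phase.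

Does a change of basis set alone touch these numbers? A single point with B3LYP-D3(BJ)/6-31G(d) brings a 16.2 kcal/mol barrier in electronic energy above the reactant at its lowest located minimum at B3LYP-D3(BJ)/6-31G(d)//B3LYP-D3(BJ)/def2-SVP in the gas phase. Its answer for the balance is a 0.1 kcal/mol reaction energy in electronic energy between the separate, relaxed molecules of the two sides at B3LYP-D3(BJ)/6-31G(d)//B3LYP-D3(BJ)/def2-SVP in the gas phase. In electronic energy in the gas phase, the change from B3LYP-D3(BJ)/def2-SVP to B3LYP-D3(BJ)/6-31G(d)//B3LYP-D3(BJ)/def2-SVP moves the barrier, counted from the reactant at its lowest located minimum, by 0.0 kcal/mol, which counts as about the same.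

What, then, does ωB97X-D/def2-SVP make of the same saddle point? The test on these geometries yields an 18.5 kcal/mol barrier in electronic energy above the reactant at its lowest located minimum at ωB97X-D/def2-SVP//B3LYP-D3(BJ)/def2-SVP in the gas phase. The same single points supply a -0.7 kcal/mol reaction energy in electronic energy between the separate, relaxed molecules of the two sides at ωB97X-D/def2-SVP//B3LYP-D3(BJ)/def2-SVP in the gas phase. In electronic energy in the gas phase, the change from B3LYP-D3(BJ)/def2-SVP to ωB97X-D/def2-SVP//B3LYP-D3(BJ)/def2-SVP raises the barrier, counted from the reactant at its lowest located minimum, by 2.3 kcal/mol.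

The same two questions go to ωB97M-V/def2-TZVP. For the step, its single points return an 18.0 kcal/mol barrier in electronic energy above the reactant at its lowest located minimum at ωB97M-V/def2-TZVP//B3LYP-D3(BJ)/def2-SVP in the gas phase. For the two ends, they return a -1.3 kcal/mol reaction energy in electronic energy between the separate, relaxed molecules of the two sides at ωB97M-V/def2-TZVP//B3LYP-D3(BJ)/def2-SVP in the gas phase. In electronic energy in the gas phase, the change from B3LYP-D3(BJ)/def2-SVP to ωB97M-V/def2-TZVP//B3LYP-D3(BJ)/def2-SVP raises the barrier, counted from the reactant at its lowest located minimum, by 1.8 kcal/mol.

One name remains, M06-2X/def2-TZVP. For the balance, its single points have a -0.5 kcal/mol reaction energy in electronic energy between the separate, relaxed molecules of the two sides at M06-2X/def2-TZVP//B3LYP-D3(BJ)/def2-SVP in the gas phase. For the step itself, they return a 20.3 kcal/mol barrier in electronic energy above the reactant at its lowest located minimum at M06-2X/def2-TZVP//B3LYP-D3(BJ)/def2-SVP in the gas phase. In electronic energy in the gas phase, the change from B3LYP-D3(BJ)/def2-SVP to M06-2X/def2-TZVP//B3LYP-D3(BJ)/def2-SVP raises the barrier, counted from the reactant at its lowest located minimum, by 4.1 kcal/mol.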